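`CO[C:3]#[CH:1].N#CCO[BH:9]OCC#N>>CO[C:3](=[CH2:1])[B:9](OCC#N)OCC#N`

`CO[C:3]#[CH:1].CCO[BH:9]OCC>>CCO[B:9](OCC)[C:3](OC)=[CH2:1]`

Each of the two reactions drawn here, read from left to right, is a hydroboration of an alkyne by a free monomeric borane, boron and hydrogen adding to one side over four centres.

One thing differs between the two structures: the group on the two boron-bound oxygens, cyanomethyl in the cyanomethyl member, ethyl in the ethyl member. Everything else is common to the two. The alkyne is methoxyacetylene in both: C1 is the terminal carbon with its hydrogen, C3 the internal carbon, bearing the methoxy oxygen. The borane is a dialkoxyborane: B9 holds H9 and two alkoxy oxygens. Bonds, once for both members: C3-B9 forms, C1-H9 forms, B9-H9 breaks. So two bonds form and one breaks, and H9 ends up on C1. C3-C1, triple in the alkyne, is a double bond in the product. Now where the changed group sits: there are two copies of it, one per oxygen, each attached through its methylene carbon. That oxygen is the atom next to B9, so the group stands one atom removed from B9, on no atom that gains or loses a bond. Products: a terminal alkene, with C1 as a methylene end carrying the former H9, and C3 carrying the methoxy group and the boron. Boron keeps its two alkoxy oxygens with their groups, so each product is a boronic ester.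

The level B3LYP-D3(BJ)/def2-SVP and the gas phase apply to every barrier here; no structure is optimised anew for the other kind of energy: geometries and harmonic frequencies are those of B3LYP-D3(BJ)/def2-SVP; gaps of 1.0 kcal/mol or less are left uncalled; the two barriers have the same kind of zero: the separated molecules; for the free energies every molecule counts as an ideal gas at 1 atm and 298.15 K; the free energy, unlike the electronic energy, counts that two separate molecules give up free motion to reach one saddle point. In electronic energy the barrier is 22.0 kcal/mol for the cyanomethyl member and 28.8 kcal/mol for the ethyl member: the two lie 6.8 kcal/mol apart, and the cyanomethyl member has the lower barrier. The cyanomethyl member's barrier stands at 35.6 kcal/mol and the ethyl member's at 41.1 kcal/mol in free energy, a gap of 5.5 kcal/mol with the cyanomethyl member as the lower. With the change of the kind of energy the cyanomethyl member's barrier moves by +13.6 kcal/mol and the ethyl member's by +12.3 kcal/mol: the gap (the ethyl member's barrier less the cyanomethyl member's) goes from +6.8 kcal/mol to +5.5 kcal/mol and so moves by 1.3 kcal/mol. Taking the counted pairs of the class together, 37 pairs of 43 reactions, the same change of the kind of energy moves a barrier by 12.0 kcal/mol in the median and a pair's gap by 0.6 kcal/mol, sizes without sign; eight of ten gaps move by 1.3 kcal/mol or less; counted over the 30 pairs whose gap is called in electronic energy: the same order in free energy in 30, the other order in none, too close to call in none; this pair is one of those counted. Turning to a further pair of the class, the gap in electronic energy carries over to free energy as it is, within 1.3 kcal/mol in eight cases of ten; against a gap's 0.6 kcal/mol, a barrier's own median move is 12.0 kcal/mol: twice as much or more; the 1.3 kcal/mol comes from the spread of the gaps' moves and says nothing of the error of the harmonic treatment. The gap of this pair moves by 1.3 kcal/mol, which lies within the 1.3 kcal/mol that covers eight cases of ten; the pair's order holds: the cyanomethyl member has the lower barrier in electronic energy and in free energy.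

How often such an estimate holds was counted on some computed cases of the class; for further cases it may hold less often.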